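`C[C:3]1=[C:2](C2CCCC2)[CH2:6][C:8](=[O:7])[CH2:4]1`

What happens to the loss of carbon monoxide from this ring ketone when the cyclopentyl group on C2 is replaced by a 4-pyridyl group?

Let us begin with what stays the same in both reactions. Each starting material is a five-membered ring ketone with a methyl group on one carbon of its ring double bond and the varied group on the other carbon. The cyclopentyl member is `CC1=C(C2CCCC2)CC(=O)C1`, and the 4-pyridyl member is `CC1=C(c2ccncc2)CC(=O)C1`. The labels are the same in both, as `C[C:3]1=[C:2](C2CCCC2)[CH2:6][C:8](=[O:7])[CH2:4]1` shows for the cyclopentyl member. In each reaction, C6-C8 and C4-C8 break in the same step, and C8 leaves with O7 as carbon monoxide. C6-C2 rises to a double bond, C3-C4 rises to a double bond, and C2-C3 drops to a single bond, giving a diene, while C8-O7 rises to a triple bond.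

The one change is the group on C2. C2 is an end of neither breaking bond, but it is an end of C6-C2 and of C2-C3, and it sits next to C6, an end of C6-C8. C4 is reached from C2 through C3.

Two questions are open. What does the change do to the barrier? And how do the two breaking bonds behave at each transition state?

Take the barrier now. Unless something else is named, an energy here is an electronic energy at ωB97M-V/def2-TZVP on geometries from B3LYP-D3(BJ)/def2-SVP in the gas phase, and a barrier is counted from the reactant at its lowest located minimum. Across the pair, from the cyclopentyl member to the 4-pyridyl member the barrier in electronic energy above the reactant at its lowest located minimum at ωB97M-V/def2-TZVP//B3LYP-D3(BJ)/def2-SVP in the gas phase goes down by 1.3 kcal/mol, from 58.7 kcal/mol to 57.4 kcal/mol.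

Now look at each transition state in turn. The bond orders are of Wiberg's kind, in the IAO basis, at B3LYP-D3(BJ)/def2-SVP. C6-C8 is the breaking bond nearer the changed group, and C4-C8 is the one beyond C3, so has either of them come further? C4-C8 and C6-C8 are about equally far along at the transition state of the cyclopentyl member. Turning to the other group on C2, C4-C8 and C6-C8 are about equally far along at the transition state of the 4-pyridyl member. Set side by side, the two members are about the same in the mean share of their change in bond order that the two breaking bonds have made, the share of its change in bond order that C6-C8 has made, the share of its change in bond order that C4-C8 has made and the synchronicity, all at the transition state.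

Where does the saddle point stand on the way from reactant to products? The transition state is central in both members.

At the end of the step stand the diene and carbon monoxide, and the reaction energy in electronic energy between the separate, relaxed molecules of the two sides at ωB97M-V/def2-TZVP//B3LYP-D3(BJ)/def2-SVP in the gas phase for the cyclopentyl member, 27.4 kcal/mol, and that for the 4-pyridyl member, 26.6 kcal/mol, are about the same.

Last comes the pair of barriers once more, where the barrier in electronic energy above the reactant at its lowest located minimum at B3LYP-D3(BJ)/def2-SVP in the gas phase for the cyclopentyl member, 56.4 kcal/mol, and that for the 4-pyridyl member, 55.9 kcal/mol, are about the same.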